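Start with what hangs on the reacting carbons of `C[C:7](=[CH2:4])/[CH:5]=[CH:1]/N`. C1 is a chain carbon that carries the amino group and one hydrogen. C4 is a bare methylene end. Between them sit C5, with one hydrogen, and C7, which bears the methyl group. The four carbons make up a chain of alternating double and single bonds, with nitrogen attached at one end of it.

The product is `C[C:7]1=[CH:5][C@H:1](N)[CH2:4]1`. To get there, C1-C4 forms, so the chain becomes a ring of four carbons. C7-C4 drops to a single bond and C5-C1 drops to a single bond. C7-C5 rises to a double bond. In the product the amino group stands on a saturated ring carbon, and the methyl group stands on the one double bond that remains.

What would one expect from these drawings alone? The forecaster reasoned that a closure of this kind should go through a single transition state, with no intermediate on the way. The forecaster thought that the product would lie above the reactant in energy, since a small ring is made and the chain should give up its conjugation, that with the nitrogen lone pair included. The forecaster concluded that the transition state should therefore look like the product, with the ring all but made. For the height, the forecaster assumed that both the cost of the closure itself and the unfavourable energy balance would have to be paid. The forecaster argued that the amino group should ease the way to the transition state, while the conjugation given up on the product side should push the barrier back, and that the two effects should roughly cancel.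

Now to the computed path, followed from the open chain toward the ring. Two conventions come before any number. For the energies, what follows is electronic energy at B3LYP-D3(BJ)/def2-SVP in the gas phase wherever nothing else is named, with each barrier counted from the minimum at the reactant end of the path. For the bonding, bond orders are Wiberg bond orders in the IAO basis.

The thing to watch is the gap between the two chain ends. Near the start, at 1% of the stretch of the path in which the bonds change the electronic energy at B3LYP-D3(BJ)/def2-SVP in the gas phase is 19.1 kcal/mol above the minimum at the reactant end of the path, with C1-C4 at 2.57 Å (bond order 0.12).

Where does the top of the hill lie? According to the calculation, the transition state comes at 54% of the stretch of the path in which the bonds change. On the position of that point, the blind forecast that the transition state would be late does not hold: judged by how far the bond changes have come, the transition state is central.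

How high is it? The climb comes out as a barrier of 36.1 kcal/mol in electronic energy above the minimum at the reactant end of the path at B3LYP-D3(BJ)/def2-SVP in the gas phase. A single-point energy on the same geometry gives a barrier of 36.1 kcal/mol in electronic energy above the minimum at the reactant end of the path at ωB97M-V/def2-TZVP//B3LYP-D3(BJ)/def2-SVP in the gas phase. As for the height, the blind forecast of 41.0 kcal/mol for the barrier in electronic energy above the minimum at the reactant end of the path at B3LYP-D3(BJ)/def2-SVP in the gas phase came out 4.9 kcal/mol too high.

Beyond the top, look again at the same pair of carbons, now close to the ring end of the path. There, at 98% of the stretch of the path in which the bonds change the electronic energy at B3LYP-D3(BJ)/def2-SVP in the gas phase is 20.8 kcal/mol above the minimum at the reactant end of the path, with C1-C4 at 1.70 Å (bond order 0.89).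

One question is left, whether anything interrupts the route between the two ends. The blind forecast that the path would run in one stage holds: the path runs in one stage.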